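On seeing the structures, the forecaster reasoned that everything left behind after hydrogen leaves would be costly. Let us put the step on the board: `CC[CH2:9][N:2]1C[CH2:5]1>>CC[CH-:9][N+:2]1=[CH:5]C1.[H][H]`. The reactant `CC[CH2:9][N:2]1C[CH2:5]1` is a three-membered ring of N2, C5 and one further carbon, with a propyl chain hanging from N2 through C9. C9 and C5 are both bonded to N2. H9 sits on C9 and H5 sits on C5. In the step C9-H9 breaks, C5-H5 breaks, and H9-H5 forms. The reacting atoms C9, H9, H5, C5 and N2 close a ring of five atoms at the saddle point. What remains is drawn as `CC[CH-:9][N+:2]1=[CH:5]C1`, with a negative formal charge on C9, a positive one on N2 and a double bond from N2 to C5 inside the small ring.

Now the reasoning from those drawings. The forecaster argued, mistakenly, that a bare carbanion beside a cationic nitrogen would have nothing to spread its charge over; the product is in fact an azomethine ylide, in which C9 shares its negative charge with C5. It reasoned that a double bond inside a three-membered ring would be expensive, and that separated charges would find no help in a medium that offers none. The reaction should therefore cost a great deal of energy, and the forecaster concluded that the saddle point would lie close to the product side. The forecaster thought that pulling two hydrogens off saturated carbons in one motion would be geometrically awkward. It expected a barrier somewhat above the reaction energy. On the geometry, both bonds from carbon to hydrogen should be stretched at the saddle point. The forecaster expected the one at C9 to be stretched further than the one at C5, because it thought that the carbanion end would be the less stabilized fragment and would have to be almost complete.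

We turn to the calculation, geometry to begin with. At the start the calculation gives a C9-H9 distance of 1.12 Å at the reactant end of the path and a C5-H5 distance of 1.10 Å. The saddle point it finds shows lengths of 0.90 Å for H9-H5 and 2.01 Å for C9-H9 and 1.68 Å for C5-H5 at the transition state, and it carries a single imaginary frequency of 653i cm-1. As for the course of the path, the path runs in one stage.

To ask how far each bond has gone we need a convention: charges are IAO charges and bond orders are Wiberg bond orders in the IAO basis, at B3LYP-D3(BJ)/def2-SVP. By that count, C9-H9 stands at 78% of its change in bond order at the transition state, and C5-H5 stands at 71% of its change in bond order. For the new bond between the two hydrogens, H9-H5 stands at 70% of its change in bond order. The calculation also gives a C9-N2 bond order of 1.40, which speaks to the link between the chain and the nitrogen.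

Next the energies, and again a convention: barriers are counted from the minimum at the reactant end of the path; unless something else is named they are given in electronic energy, in the gas phase, at M06-2X/def2-TZVP//B3LYP-D3(BJ)/def2-SVP. The calculation gives a reaction energy of 74.3 kcal/mol in electronic energy between the minima at the two ends of the path at M06-2X/def2-TZVP//B3LYP-D3(BJ)/def2-SVP in the gas phase. For the climb it gives an 87.9 kcal/mol barrier in electronic energy above the minimum at the reactant end of the path at M06-2X/def2-TZVP//B3LYP-D3(BJ)/def2-SVP in the gas phase.

Now we go through the guesses one at a time. On where the saddle point lies, the blind forecast that the transition state would be late holds: the transition state is late. On the bond at the chain carbon, the blind forecast of 1.58 Å for C9-H9 at the transition state came out 0.43 Å too short. On the bond at the ring carbon, the forecast of 1.48 Å for C5-H5 came out 0.20 Å too short. On the height of the climb, the blind forecast of 112.0 kcal/mol for the barrier in electronic energy above the minimum at the reactant end of the path at M06-2X/def2-TZVP//B3LYP-D3(BJ)/def2-SVP in the gas phase came out 24.1 kcal/mol too high.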